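Take the ring in `N[CH:5]1[NH:1][CH:8]([NH2:6])CO[CH2:3]1` and go round it with me. What sits on the named atoms? C5 carries an amino group and has N1 and C3 as ring neighbours. C8 carries the other amino group, the one with N6, and N1 is its ring neighbour too. N1 therefore stands between two carbons that each bear an amino group. C3 is a methylene group bonded to the ring oxygen. Here is the whole step as drawn: `N[CH:5]1[NH:1][CH:8]([NH2:6])CO[CH2:3]1>>[H]/[N:1]=[CH:5]/N.[H]/[N:6]=[CH:8]/CO[CH3:3]`.

What has to change across the arrow? H6 moves from N6 to C3, so C3-H6 forms and N6-H6 breaks. The ring opens in two places: C8-N1 breaks and C5-C3 breaks. C8-N6 rises to a double bond, and C5-N1 rises to a double bond. One molecule goes in and two come out. At the saddle point the reacting atoms form a ring of six atoms.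

The saddle point and the minima on both sides were optimised at B3LYP-D3(BJ)/def2-SVP, and every other level here is a single point on those geometries. So two questions are open. How high is the barrier of this step? And how far does the number differ from level to level?

Energies are given in electronic energy at B3LYP-D3(BJ)/def2-SVP in the gas phase, unless something else is named, and a barrier is counted from the minimum at the reactant end of the path. Begin with the level where the geometries were found: the step has a barrier of 76.6 kcal/mol in electronic energy above the minimum at the reactant end of the path at B3LYP-D3(BJ)/def2-SVP in the gas phase. Take the dispersion term out of the name, and the calculation has a barrier of 77.8 kcal/mol in electronic energy above the minimum at the reactant end of the path at B3LYP/def2-SVP//B3LYP-D3(BJ)/def2-SVP in the gas phase. Now change both parts of the name, functional and basis set. What comes out? You get a barrier of 84.6 kcal/mol in electronic energy above the minimum at the reactant end of the path at M06-2X/def2-TZVP//B3LYP-D3(BJ)/def2-SVP in the gas phase. Keep that basis set and change the other part of the name once more: the saddle point then carries a barrier of 85.0 kcal/mol in electronic energy above the minimum at the reactant end of the path at ωB97M-V/def2-TZVP//B3LYP-D3(BJ)/def2-SVP in the gas phase.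

What about the two ends of the path? Take the levels in the same order. The computed step starts with a 15.5 kcal/mol reaction energy in electronic energy between the minima at the two ends of the path at B3LYP-D3(BJ)/def2-SVP in the gas phase. Next you read a 13.1 kcal/mol reaction energy in electronic energy between the minima at the two ends of the path at B3LYP/def2-SVP//B3LYP-D3(BJ)/def2-SVP in the gas phase. The third level brings an 18.3 kcal/mol reaction energy in electronic energy between the minima at the two ends of the path at M06-2X/def2-TZVP//B3LYP-D3(BJ)/def2-SVP in the gas phase. The last one brings an 18.1 kcal/mol reaction energy in electronic energy between the minima at the two ends of the path at ωB97M-V/def2-TZVP//B3LYP-D3(BJ)/def2-SVP in the gas phase.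

Now back to the barrier, and to the distance of each level from the geometry's own. Start with the dispersion term. At B3LYP-D3(BJ)/def2-SVP, in electronic energy, the D3(BJ) dispersion term lowers the barrier, counted from the minimum at the reactant end of the path, by 1.2 kcal/mol. And the level with the new functional and basis set? Set against B3LYP-D3(BJ)/def2-SVP, M06-2X/def2-TZVP//B3LYP-D3(BJ)/def2-SVP raises the barrier, counted from the minimum at the reactant end of the path, by 8.0 kcal/mol, both in electronic energy in the gas phase. What about the last name? Set against B3LYP-D3(BJ)/def2-SVP, ωB97M-V/def2-TZVP//B3LYP-D3(BJ)/def2-SVP raises the barrier, counted from the minimum at the reactant end of the path, by 8.4 kcal/mol, both in electronic energy in the gas phase.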